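What has to change in `c1coc([S@@:8]([S:6][CH3:5])=[O:3])n1>>[CH2:5]=[S:6].c1coc([S:8][OH:3])n1`, and what margin belongs on the barrier of a step of this kind?

Start with the bonds: H5-O3 has to form, while H5-C5 and S6-S8 have to break. As drawn, from left to right, this step is a syn elimination of a thiosulfinate over five centres, giving a thiocarbonyl compound and a sulfenic acid. In the reactant, the sulfur S8 is a stereocentre as drawn and carries three atoms: O3 through a double bond, S6 through a single bond, and the carbon of an oxazole ring that lies between the ring's oxygen and nitrogen. S6 bears a methyl group, whose carbon is C5, and H5 is one of the three hydrogens on C5. At the saddle point, H5, C5, S6, S8 and O3 form a ring of five atoms. C5-S6 rises to a double bond in the thiocarbonyl compound, where C5 is a methylene end. S8-O3 drops to a single bond in the sulfenic acid, where S8 bears the oxazole ring and O3 bears the former H5.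

In this class one molecule passes through the saddle point; level, geometries and harmonic frequencies: B3LYP-D3(BJ)/def2-SVP; an ideal gas, 298.15 K, 1 atm; barriers count from the reactant at its lowest located minimum. A free energy of activation holds more than the electronic barrier: the changes in zero-point energy and thermal enthalpy, and the entropy change times minus the temperature. A correction of -2.7 kcal/mol leads from this step's barrier of 15.9 kcal/mol in electronic energy to 13.2 kcal/mol in free energy. The median of the corrections over 96 counted steps of this class is -3.2 kcal/mol; between -4.1 kcal/mol and -2.8 kcal/mol lie four of five; the step told here lies over that range. Taking 3.2 kcal/mol off the electronic barrier of each of these steps gave the one in free energy to within 0.9 kcal/mol in at least four cases in five: the margin to keep. Tried on this step: 15.9 kcal/mol with 3.2 kcal/mol taken off comes to 12.7 kcal/mol; the calculation gives 13.2 kcal/mol: 0.5 kcal/mol off, inside the margin; the margin is the greater distance from the median to an end of the range, so a step past the end nearer the median may still fall inside it. A basis as small as def2-SVP describes oxidised sulfur poorly. This step's electronic barrier is better taken from ωB97M-V/def2-TZVP, which on the same geometries gives 27.7 kcal/mol.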